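`C[Si:5](C)(C)[N:7]1CC[C@H](CC#N)[C:9]1=[O:8]`

Which of Si5-O8 and Si5-N7 has to be made, and which broken, in `C[Si:5](C)(C)[N:7]1CC[C@H](CC#N)[C:9]1=[O:8]>>C[Si:5](C)(C)[O:8][C:9]1=[N:7]CC[C@@H]1CC#N`?

As drawn, from left to right, this step is a 1,3-shift of a silyl group from nitrogen to oxygen.

Si5-O8 forms and Si5-N7 breaks: the first is the new bond on the product side, and the second is gone from it.

What is the molecule on the left? It is a five-membered lactam whose ring nitrogen bears a silyl group. Si5 holds three methyl groups besides N7. The other neighbours of N7 are C9 and a ring methylene carbon. C9 is the carbonyl carbon, double-bonded to O8. The remaining ring neighbour of C9 is a carbon with one hydrogen and a cyanomethyl side chain.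

What is the molecule on the right? It is a cyclic silyl imidate with five ring atoms. O8 now stands between Si5 and C9.

What becomes of the bonds between N7, C9 and O8? N7-C9 rises to a double bond, and C9-O8 drops to a single bond. On the product side N7 has two neighbours, C9 and the ring methylene carbon, and carries no group outside the ring.

Reaction energies are differences between the reactant and the product, each at its lowest located minimum; electronic energies in the gas phase are used throughout; one set of geometries, optimised at B3LYP-D3(BJ)/def2-SVP, serves both levels.

From B3LYP-D3(BJ)/def2-SVP to B3LYP-D3(BJ)/def2-TZVP this step's reaction energy goes from 7.2 kcal/mol to 5.5 kcal/mol; the shift is -1.7 kcal/mol.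

Within the class, over 198 counted steps, the median shift is -1.7 kcal/mol, with eight of ten between -2.3 kcal/mol and -1.5 kcal/mol; among those counted, this step lies inside that span.

Given a further step of the class, its reaction energy at B3LYP-D3(BJ)/def2-SVP less 1.7 kcal/mol stands for the one at B3LYP-D3(BJ)/def2-TZVP, usually to within 0.6 kcal/mol, that span's farthest reach from its median; that margin is on the change of level alone.

Worked on this step, 7.2 kcal/mol less 1.7 kcal/mol makes 5.5 kcal/mol: the value at B3LYP-D3(BJ)/def2-TZVP, to the tenth.

How often such an estimate holds was counted on some computed cases of the class; for further cases it may hold less often.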